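Which bonds change in `CC(=O)[C@@]1(C)C[C@:3]2(C)[N:5]=[CH:8][C@H:7]1[N:4]=[N:2]2>>CC(=O)[C@@]1(C)C[C:3](C)=[N:5][CH:8]=[CH:7]1.[N:4]#[N:2]`, and what barrier does this step carry? As drawn, from left to right, this step is a retro-Diels-Alder loss of dinitrogen from the bicyclic adduct of an azine and an alkene. The bonds to be broken are C3-N2 and N4-C7, and the step makes no bond between atoms that were unbonded. In the reactant, C3 and C7 are the bridgeheads of a bicycle with three bridges of two atoms each. One bridge is N2 and N4, joined by a double bond, with N2 on C3 and N4 on C7. Another is N5 and C8, also joined by a double bond, with N5 on C3 and C8 on C7. The remaining bridge is a methylene group on C3 and a quaternary carbon on C7; that carbon bears a methyl group and an acetyl group. C3 carries a methyl group, and C7 and C8 one hydrogen each. N2 and N4 depart as dinitrogen, where N2-N4 is a triple bond. The remaining ring has six members and one nitrogen: C3-N5 rises to a double bond, C8-N5 drops to a single bond, and C7-C8 rises to a double bond. Gas phase, electronic energies, barriers from the reactant at its lowest located minimum; the geometries come from B3LYP-D3(BJ)/def2-SVP. +1.3 kcal/mol: by so much this step's barrier moves from M06-2X/def2-TZVP, 9.0 kcal/mol, to ωB97M-V/def2-TZVP, 10.3 kcal/mol. Over 376 steps of the class, computed alike, that change has a median of +1.3 kcal/mol; its middle eight tenths run from +1.2 kcal/mol to +1.5 kcal/mol: this step lies inside that span. For a next step computed alike expect the barrier at ωB97M-V/def2-TZVP within 0.2 kcal/mol of its barrier at M06-2X/def2-TZVP plus the class's median: in the class itself that held for eight of ten or more of the steps. If nothing is added, this step's barrier at M06-2X/def2-TZVP is 1.3 kcal/mol off the one at ωB97M-V/def2-TZVP; adding the median gives 10.3 kcal/mol and leaves 0.0 kcal/mol: within the allowance. This step is one of the 376 steps counted.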